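How far has the migrating hydrogen travelled from its old carbon to its new one by the time this step reaches its transition state? The step as drawn is `C[C:10]([CH3:9])=[CH:1][N-:4][N+:6]#[C:5]c1ccccc1Cl>>C[C:10](=[CH2:9])/[CH:1]=[N:4]\[N:6]=[CH:5]\c1ccccc1Cl`. As drawn, from left to right, this step is a [1,6] shift of hydrogen from a methyl group, cis to the dipole on the far carbon of the vinyl group, to the nitrile carbon of an N-vinyl nitrile imine, giving an azine. This shift is one of two rival steps of this nitrile imine, and this calculation does not show it to beat the other, ring closure to a 4H-pyrazole.

On the left, N4 carries the formal negative charge and N6 the formal positive charge. N6 is joined by a triple bond to C5, which bears the chlorophenyl ring. N4 is joined to C1, and C1 by a double bond to C10, which bears two methyl groups; C9 is the carbon of one of them. As drawn, H9-C9 breaks and H9-C5 forms. Between those two ends, C9-C10 rises to a double bond, C10-C1 drops to a single bond, C1-N4 rises to a double bond, and N6-C5 is drawn double in the product. Several questions are open. Where does the hydrogen stand at the saddle point? How far has each of its two bonds come? Does it carry a different charge in transit? How high is the climb, and where does the step end?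

Each end of the path has a carbon-hydrogen bond, and the calculation has an H9-C9 distance of 1.10 Å at the reactant end of the path and an H9-C5 distance of 1.10 Å at the product end of the path. Which carbon stands closer to the hydrogen at the saddle point? H9-C9 at the transition state, 1.33 Å, is shorter than H9-C5, 1.38 Å.

Lengths alone leave open how far each bond has come. For that measure and for the atoms, the charges are IAO charges and the bond orders are of Wiberg's kind, in the IAO basis, at B3LYP-D3(BJ)/def2-SVP. The saddle point shows an H9-C9 bond order of 0.50 at the transition state and an H9-C5 bond order of 0.42. H9-C9 stands at 47% of its change in bond order, and H9-C5 stands at 46% of its change in bond order. H9-C9 and H9-C5 are about equally far along at the transition state. For this pair the calculation finds a synchronicity of 0.99 at the transition state. This is a central transition state, and the path runs in one stage.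

The bonds of the carbon and nitrogen framework come next. The optimised saddle point has a C9-C10 bond order of 1.26 at the transition state and a C1-N4 bond order of 1.31. Beside these stand a C10-C1 bond order of 1.50 and an N6-C5 bond order of 1.87.

What of the charge on the moving atom? The path has 0.14 e on H9 at the reactant end of the path and 0.14 e on H9 at the transition state. The carbon it leaves shows -0.39 e on C9 at the reactant end of the path and -0.35 e on C9 at the transition state. The carbon it reaches shows 0.01 e on C5 at the reactant end of the path and -0.01 e on C5 at the transition state.

That leaves the energies. Here, unless the sentence names something else, read every energy as free energy (low modes after Grimme, 1 atm) at ωB97M-V/def2-TZVP on geometries from B3LYP-D3(BJ)/def2-SVP in the gas phase and every barrier as measured from the reactant at its lowest located minimum. The climb to the saddle point is a barrier that comes to 25.0 kcal/mol above the reactant at its lowest located minimum, in free energy (low modes after Grimme, 1 atm) at ωB97M-V/def2-TZVP//B3LYP-D3(BJ)/def2-SVP in the gas phase. The step ends with a reaction energy that comes to -23.6 kcal/mol between the reactant and the product, each at its lowest located minimum, in free energy (low modes after Grimme, 1 atm) at ωB97M-V/def2-TZVP//B3LYP-D3(BJ)/def2-SVP in the gas phase.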